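I start with what is drawn. The reactant is `N[C:7](=O)[O:8]N[CH:1]=[O:9]`. C7 is a carbonyl carbon with an amino group on one side and O8 on the other. O8 is bonded to a nitrogen. That nitrogen carries the formyl group, C1 with its hydrogen and its double bond to O9. The product is `N[C:7](=O)[O:9][C@@H:1]1N[O:8]1`. Now C7 hangs on O9, and C1, the nitrogen and O8 make a ring of three atoms.

I list the changes. C1-O8 forms. C7-O9 forms. C7-O8 breaks. C1-O9 drops to a single bond. The four reacting atoms, C1, O8, C7 and O9, close a ring of four atoms at the transition state. The carbamoyl group moves from one oxygen to the other, and the oxygen it leaves ends up on C1.

What would one expect from the structures alone? The forecaster reasoned that O9 would reach for C7 at the outset, since it pictured O9 as a lone-pair donor and C7 as electrophilic. It reasoned that this contact should make C7 tetrahedral-like, so that C7-O8 would weaken only afterwards. The forecaster thought that the freed O8 would swing onto C1 at the very end. The transition state was therefore expected to be late, near the ring product. The forecaster argued that acyl transfer and ring closure would be separated in time, so the path should run in two stages over one saddle. The forecaster judged that the amino group on C7 would resist addition and that the small ring would cost energy, so the barrier should exceed that of a plain acyl transfer between two oxygens.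

Now I walk the path. I need conventions before any number. For the energies, the level is B3LYP-D3(BJ)/def2-SVP in the gas phase and the energies are given in electronic energy, unless something else is named; a barrier is counted from the minimum at the reactant end of the path. For the bonds, bond orders are Wiberg bond orders in the IAO basis.

I stop on the way up and look at the three bonds around O8 and C7. In the calculation, at 23% of the stretch of the path in which the bonds change the electronic energy at B3LYP-D3(BJ)/def2-SVP in the gas phase is 55.7 kcal/mol above the minimum at the reactant end of the path, with C1-O8 at 1.81 Å (bond order 0.26), C7-O9 at 2.15 Å (0.09), C7-O8 at 1.64 Å (0.68). The guess that O8 would swing onto C1 at the very end does not hold, as C1-O8 is already ahead of C7-O9 here.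

Next I ask how C1-O8 and C7-O8 relate, as both involve O8. Along the path C1-O8 and C7-O8 change together. On the sequence of the two bonds at C7, the blind forecast that C7-O9 would change before C7-O8 along the path has the numbers leaning against it: the bond orders on the way up put C7-O8 ahead, though not by enough on every measure for a firm call.

How many stages does that make? The forecast that the path would run in two stages does not hold: along the path the bonds change in one stage.

Where does the top sit? The transition state lies at 47% of the stretch of the path in which the bonds change. Regarding its position, the blind forecast that the transition state would be late does not hold: judged by how far the bond changes have come, the transition state is central.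

How high is the top? The path's own level gives a barrier in electronic energy above the minimum at the reactant end of the path at B3LYP-D3(BJ)/def2-SVP in the gas phase that comes to 71.2 kcal/mol. The single-point refinement yields a barrier in electronic energy above the minimum at the reactant end of the path at ωB97M-V/def2-TZVP//B3LYP-D3(BJ)/def2-SVP in the gas phase that comes to 68.6 kcal/mol. For the height, the blind forecast of 46.0 kcal/mol for the barrier in electronic energy above the minimum at the reactant end of the path at B3LYP-D3(BJ)/def2-SVP in the gas phase lies 25.2 kcal/mol under the calculated value.

I finish at the product end and check the ring bond, the new ester bond and the old one. There, at 99% of the stretch of the path in which the bonds change the electronic energy at B3LYP-D3(BJ)/def2-SVP in the gas phase is 37.1 kcal/mol above the minimum at the reactant end of the path, with C1-O8 at 1.38 Å (bond order 0.95), C7-O9 at 1.42 Å (0.88), C7-O8 at 2.34 Å (0.03).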